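`CN(C)C(=O)[CH:2]=[N+:6]=[N-:8].COC[C:1]#[N:5]`

The ring of atoms in which the bonds change is made up of C2, N6, N8, N5 and C1, five atoms in all, and the drawn reaction holds every one of them: `CN(C)C(=O)[CH:2]=[N+:6]=[N-:8].COC[C:1]#[N:5]>>COC[C:1]1=[N:5][N:8]=[N:6][C@@H:2]1C(=O)N(C)C`. The step drawn here, read from left to right, is a 1,3-dipolar cycloaddition of a diazo compound to a cyano group.

The left side has two separate molecules. The diazo compound `CN(C)C(=O)[CH:2]=[N+:6]=[N-:8]` has its diazo carbon, C2, double-bonded to N6, with N8 as the end nitrogen; N6 carries the formal plus charge and N8 the formal minus charge. The nitrile `COC[C:1]#[N:5]` brings the cyano group, with C1 triple-bonded to N5. The right side has one neutral molecule, `COCC1=NN=N[C@@H]1C(=O)N(C)C`, whose ring holds two carbons and three nitrogens.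

Two bonds form. C2-C1 joins the diazo carbon to the nitrile carbon, and N8-N5 joins the end nitrogen of the diazo group to the nitrile nitrogen. No atom leaves either molecule, and no bond is drawn as gone altogether. C2-N6 drops to a single bond. C1-N5 is drawn triple on the left and double on the right. The formal charges on N6 and N8 are gone in the product.

The dimethylamide group sits on C2 and the methoxymethyl group on C1, and the new bond C2-C1 makes these two carbons neighbours in the ring. In the product C2 has four different neighbours, and it is drawn as one of its two mirror-image forms.

Throughout this class two molecules become one; geometries, harmonic frequencies and energies are all computed at B3LYP-D3(BJ)/def2-SVP in the gas phase; both reaction energies are taken between the separate, relaxed molecules of the two sides, the reactant side's energy being taken off the product side's; free energies are for ideal gases at 298.15 K, each species at 1 atm. The electronic reaction energy of this step, -10.4 kcal/mol, becomes 6.4 kcal/mol in free energy: the correction amounts to +16.8 kcal/mol. The entropy term alone comes to +14.3 kcal/mol: the product is one molecule where two moved and turned freely, and that motion is now vibration; the rest of the correction, +2.5 kcal/mol, is zero-point energy and thermal enthalpy. Across all classes, over 22,021 computed steps in which two molecules become one (none larger than 28 non-hydrogen atoms), around a median of +18.1 kcal/mol, four in five of the corrections lie from +16.1 kcal/mol to +19.7 kcal/mol; for a similar step of a class not counted here: add 18.1 kcal/mol to its electronic reaction energy; margin 2.0 kcal/mol. That count is mostly of cycloadditions, though, and a whole class of any kind can lie outside its margin, often at about 15 kcal/mol. The 63 steps counted for this class have their median correction at +17.2 kcal/mol, and four in five of the corrections lie between +15.9 kcal/mol and +17.8 kcal/mol; the step told here stands inside that range. On a further step of the class the estimate of the reaction energy in free energy is its electronic reaction energy plus 17.2 kcal/mol, give or take 1.3 kcal/mol, that range's farthest reach from its median; neither margin says how accurate a reaction energy is at this level: each measures the spread of the correction. For this step the count of molecules alone leads to 7.7 kcal/mol, the calculation to 6.4 kcal/mol: a gap of 1.3 kcal/mol, inside the count's margin of 2.0 kcal/mol. With the class known, -10.4 kcal/mol plus 17.2 kcal/mol comes to 6.8 kcal/mol, which leaves 0.4 kcal/mol to the computed 6.4 kcal/mol, inside the class's margin of 1.3 kcal/mol; here the class's rule comes nearer.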